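Take the reaction as drawn, `C[CH:9]=[C:7]=O.CC[CH:1]=[O:2]>>CC[C@H:1]1[C@H:9](C)[C:7](=O)[O:2]1`, and begin with what you can read off it: the groups that sit on and next to the reacting atoms. On the left stands `C[CH:9]=[C:7]=O`. C9 carries a methyl group and one hydrogen, and it is doubly bonded to C7. And C7? It carries no hydrogen and no carbon group of its own: its two neighbours are C9 and an unlabelled oxygen, each joined to it by a double bond. Beside it stands `CC[CH:1]=[O:2]`. C1 carries an ethyl group and one hydrogen, and it is doubly bonded to O2. O2 carries nothing further. So you have a methyl group on one reacting carbon, an ethyl group on another, and one hydrogen on each of those two carbons.

As drawn, from left to right, this step is a [2+2] cycloaddition of a ketene with a carbonyl compound to a beta-lactone.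

Now, what has to change between these atoms? You can count it off the drawing. Two bonds form. C9-C1 is a new bond, and it joins the carbon with the methyl group to the carbon with the ethyl group. C7-O2 is the other new bond, and it joins the central carbon of the ketene to the oxygen of the carbonyl compound. Does anything break outright? As drawn, nothing does. C9-C7 drops to a single bond, and C1-O2 drops to a single bond.

What do you have on the right, then? The product `CC[C@H:1]1[C@H:9](C)[C:7](=O)[O:2]1` contains a four-membered ring of three carbons and one oxygen. Walk round it and you pass C1, C9, C7 and O2, then return to C1. The ethyl group and the methyl group now stand on neighbouring ring atoms, C1 and C9. Each of those two atoms still carries its hydrogen, and each is drawn with a defined configuration. And the unlabelled oxygen? It stays on C7 as a carbonyl oxygen outside the ring, and O2 is now the ring oxygen, bonded to both C1 and C7.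

Counted from the complex of the two partners, the energies are electronic, at B3LYP-D3(BJ)/def2-SVP in the gas phase; how far a bond has come is measured by the share made of its change in Wiberg bond order from end to end of the path. The step has a barrier of 23.8 kcal/mol and a reaction energy of -28.6 kcal/mol. At the saddle point C9-C1 measures 2.41 Å (bond order 0.29) and C7-O2 measures 1.71 Å (bond order 0.51). At the saddle point the two forming bonds have come 39% of their way on the mean; its class, 342 steps computed alike, has a median of 34%, with eight of ten from 29% to 41%: this step lies inside that span. These steps split at their median reaction energy, -30.7 kcal/mol: the more downhill half has its saddle points at a median of 32%, the other half at 36%: in this class the two halves do not part clearly; this step is of the less downhill half. Taken class by class, 87 classes computed alike: the classes' saddle points lie at a median of 27% in the third with the most downhill median reaction energies (-107.9 kcal/mol to -31.5 kcal/mol), 39% in the middle third, 51% in the third at the uphill end (-9.5 kcal/mol to +39.7 kcal/mol); this step's class, at -30.7 kcal/mol, belongs to the middle third; for related steps textbooks know this direction, the more downhill the earlier the saddle point, as the Hammond postulate.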